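`CC(C)/[CH:1]=[S+:4]/[O-:9].C[C:6](C(F)F)=[CH2:5]`

What happens to the atoms in this step, and which way and how far is its barrier corrected?

The bonds change in a ring of five reacting atoms at the saddle point, C1, S4, O9, C5 and C6, and that transition state is endo, with methyl as the reference group on the alkene. Here is the reaction as drawn: `CC(C)/[CH:1]=[S+:4]/[O-:9].C[C:6](C(F)F)=[CH2:5]>>CC(C)[C@H:1]1[S:4][O:9][CH2:5][C@:6]1(C)C(F)F`.

The step drawn here, read from left to right, is a 1,3-dipolar cycloaddition of a sulfine (a thiocarbonyl oxide) to an alkene.

This sulfine has two forms, and this step starts from the one with the larger group on carbon across from the oxygen; its barrier and reaction energy count from that form alone.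

The sulfine `CC(C)/[CH:1]=[S+:4]/[O-:9]` has an isopropyl group and a hydrogen on C1. C1 is double-bonded to S4, which bears the formal positive charge, and O9 on S4 bears the formal negative charge. The alkene `[CH2:5]=[C:6](C)C(F)F` has a methylene end, C5, double-bonded to C6, and C6 bears a methyl group and a difluoromethyl group. Two bonds form: C1-C6 and O9-C5. C1-S4 drops to a single bond, and C6-C5 drops to a single bond. New in the product `CC(C)[C@H:1]1[S:4][O:9][CH2:5][C@:6]1(C)C(F)F` is a saturated five-membered ring of one sulfur, one oxygen and three carbons. S4 and O9 now bear no formal charge, and C1 and C6 are now stereocentres.

Measured from the separated molecules, the two barriers share one level, B3LYP-D3(BJ)/def2-SVP in the gas phase, which also gave geometries and harmonic frequencies; in this class two molecules meet at the saddle point.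

Vibrations keep half a quantum each even at absolute zero: the zero-point energy; its change on the way to the saddle point goes into the barrier.

This step's barrier goes from 9.8 kcal/mol in electronic energy to 11.2 kcal/mol with zero-point energy: by +1.4 kcal/mol.

491 steps counted for the class: a median correction of +1.5 kcal/mol, four in five between +1.3 kcal/mol and +1.8 kcal/mol; this step's correction lies inside that range.

With only the electronic barrier of a further step in hand: add 1.5 kcal/mol, keep 0.3 kcal/mol as margin; at least four of five counted steps lay inside.

Applied here the rule yields 11.3 kcal/mol, the calculation 11.2 kcal/mol; that leaves 0.1 kcal/mol, which is inside the margin. A basis as small as def2-SVP describes oxidised sulfur poorly. On the same geometries the more reliable ωB97M-V/def2-TZVP gives this step an electronic barrier of 22.0 kcal/mol.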